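What the forecaster could see was the pair of drawn structures, the list of bonds that change, and the method to be used; what it could not see was any energy, any length, any bond order. The reaction itself is `C[C-:1]=[N+:9]=[CH2:2].O[C:8]#[C:5]O>>C[C:1]1=[N:9][CH2:2][C:8](O)=[C:5]1O`. To fix the names, partner A is `[CH2:2]=[N+:9]=[C-:1]C`, which bears C1, C2 and N9, and partner B is `O[C:8]#[C:5]O`, which bears C5 and C8. Partner A has three reacting atoms in a row, C1, N9 and C2, with a methyl group on C1 and two hydrogens on C2. Partner B is a triple bond with a hydroxyl group on each carbon. Two bonds form, C5-C1 and C2-C8, and the product `CC1=NCC(O)=C1O` is a five-membered ring.

The forecaster reasoned that both new bonds would be made in a single event, with no bond breaking. It therefore expected a strongly energy-releasing step, and it expected from this an easy climb with long forming bonds. The forecaster thought that partner A is a nucleophilic species that should react fastest with partners hungry for electrons. The two hydroxyl groups were expected to feed electrons into the triple bond, so the forecaster judged the pairing a poorer one and the climb would be somewhat steeper than in the best pairings. As to the two ends, the forecaster argued that the carbons of partner B are alike and that partner A should decide any imbalance. It expected the end C2, carbanion-like and bearing only hydrogens, to reach its carbon at the closer distance. The contact at C1 was expected to stay more open, because the forecaster thought the methyl group would stand in the way and because C1 would have to bend out of its linear arrangement. With both contacts expected to be well beyond a finished bond, the saddle point should come early on the path.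

Now the calculation, geometry first. The reacting atoms form a ring of five atoms at the saddle point, which shows a single imaginary frequency of 422i cm-1. On the methyl-bearing side the optimised structure has C5-C1 measuring 2.52 Å at the transition state, against C5-C1 measuring 1.47 Å at the product end of the path. For this contact, the blind forecast of 2.60 Å for C5-C1 at the transition state came out 0.08 Å too long, which counts as a hit. On the methylene side one finds C2-C8 measuring 2.39 Å, and the finished ring has C2-C8 measuring 1.50 Å at the product end of the path. The blind forecast of 2.25 Å for C2-C8 at the transition state came out 0.14 Å too short, which counts as a hit.

Distances are one way to look at the two contacts; bond orders are another. A word on definitions: charges are IAO charges and bond orders are Wiberg bond orders in the IAO basis, at B3LYP-D3(BJ)/def2-SVP. By that count, the bond order of C5-C1 at the transition state, 0.19, and that of C2-C8, 0.19, are about the same. The triple bond of partner B is still close to what it was drawn as, with a C5-C8 bond order of 2.44 at the transition state, and inside partner A the calculation shows a C2-N9 bond order of 1.50. Set against the product values, the two forming bonds have made 18% of their change in bond order on average. Where the saddle point lies on the path is then the question: the blind forecast that the transition state would be early holds: the saddle point is early.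

That leaves the height of the climb. By way of convention, energies are given in electronic energy at ωB97M-V/def2-TZVP//B3LYP-D3(BJ)/def2-SVP in the gas phase, unless something else is named, and a barrier is counted from the separated molecules. At the level of the geometry the climb can be split into parts: the 10.4 kcal/mol of electronic energy to distort partner A, the 10.4 kcal/mol of electronic energy to distort partner B and the electronic interaction energy of -14.1 kcal/mol between them add up to the barrier of 6.7 kcal/mol in electronic energy above the separated molecules at B3LYP-D3(BJ)/def2-SVP in the gas phase. The two single-point methods on the same structures come next. One of them yields a barrier in electronic energy above the separated molecules at M06-2X/def2-TZVP//B3LYP-D3(BJ)/def2-SVP in the gas phase that comes to 9.5 kcal/mol. The other, the reference for this text, yields a barrier in electronic energy above the separated molecules at ωB97M-V/def2-TZVP//B3LYP-D3(BJ)/def2-SVP in the gas phase that comes to 8.7 kcal/mol. Against that number, the blind forecast of 10.0 kcal/mol for the barrier in electronic energy above the separated molecules at ωB97M-V/def2-TZVP//B3LYP-D3(BJ)/def2-SVP in the gas phase came out 1.3 kcal/mol too high, which counts as a hit.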